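As drawn, `NC(=O)[C:1]([O:2][C:10](=O)O)=[CH2:12]` is the start of the first reaction, and `O=C([CH:13]=[O:14])[C:9](=[O:4])[CH3:8]` is the start of the second reaction. The former structure is built around the alkene carbon C1. C1 has three neighbours: the carbon of an amide group, the methylene carbon C12 through a double bond, and the oxygen O2. O2 leads on to C10, the central carbon of a carbonate group, and C10 also bears a carbonyl oxygen and a hydroxyl group. The bonds to hydrogen sit on the amide nitrogen, on C12 and on the hydroxyl oxygen of the carbonate group.

The latter structure is an open chain of four carbons with three carbonyl groups in a row. At one end stands the methyl carbon C8, and H8 is one of its hydrogens. C8 is joined to the ketone carbon C9, which holds O4 through a double bond. C9 is joined to a further ketone carbon that carries no label, and that carbon is joined to the aldehyde carbon C13 at the other end of the chain, with O14 as the aldehyde oxygen. The bonds to hydrogen sit on C8 and C13.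

The first reaction ends in `NC(=O)[C:1](=[O:2])[CH2:12][C:10](=O)O`. Reading the labels across the arrow, the carbon C10 has moved from an oxygen to a carbon. The new bond C12-C10 forms, and C10-O2 breaks. C1-O2 rises to a double bond, and C12-C1 drops to a single bond. O2 is now the oxygen of a ketone at C1, and C12 is a methylene group standing between C1 and C10. C10 has become the carbon of a carboxylic acid group, keeping its carbonyl oxygen and its hydroxyl group. The amide group stands unchanged on C1, and every hydrogen stays on its atom. The alkene and the carbonate group are gone, and a ketone and a carboxylic acid group have appeared. Neither drawing of the first reaction holds a ring. In the calculation, the reacting atoms C1, O2, C10 and C12 form a ring of four atoms at the transition state.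

The second reaction ends in `O=C1[C@H:13]([OH:14])[O:4][C:9]1=[CH2:8]`. The ring of this product has four atoms: the unlabelled ketone carbon, C13, O4 and C9. Two bonds form here: O4-C13 closes the ring, and O14-H8 makes O14 a hydroxyl oxygen on C13. C8-H8 breaks, and H8 has thereby passed from a carbon to an oxygen. C8-C9 rises to a double bond, while C9-O4 and C13-O14 each drop to a single bond. C8 ends as a methylene group outside the ring, attached to C9, and O4 ends as the ring oxygen. C13 now bears the ring oxygen, the hydroxyl group and its own hydrogen, and it is drawn as a stereocentre. The aldehyde group and the ketone at C9 are gone, and an alkene, a hydroxyl group and the ring have appeared. The unlabelled ketone carbon keeps its carbonyl group. In the calculation, the reacting atoms H8, C8, C9, O4, C13 and O14 form a ring of six atoms at the transition state.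

Side by side, the drawings share a motif: on one carbon, a double bond changes its partner. The first reaction trades a carbon-carbon double bond for a carbon-oxygen double bond, and the second reaction trades a carbon-oxygen double bond for a carbon-carbon double bond. The travelling unit is a carboxyl carbon in the first reaction and a hydrogen atom in the second reaction. The first reaction carries a nitrogen atom in its amide group, whereas the second reaction holds carbon, hydrogen and oxygen alone. The first reaction keeps an open chain, and the second reaction closes a ring. Across the two drawings, in the second reaction a hydrogen is among the atoms whose bonds form or break, in the first reaction none is; both start from one molecule and end as one; the two are paired because their electronic barriers lie within 5.0 kcal/mol, their heavy atoms within three, they share no molecule and are not of one class.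

All barriers here stand at ωB97M-V/def2-TZVP on geometries from B3LYP-D3(BJ)/def2-SVP in the gas phase; each barrier is counted from the minimum at the reactant end of the path. A frequency calculation at B3LYP-D3(BJ)/def2-SVP gives the zero-point and thermal terms; the temperature is 298.15 K. The first reaction's barrier in kcal/mol: electronic energy 56.1; with zero-point energy 53.8; enthalpy 53.7; free energy (harmonic, 1 atm) 56.4; free energy (low modes after Grimme, 1 M) 54.9. The second reaction's barrier in kcal/mol: electronic energy 60.5; with zero-point energy 59.5; enthalpy 58.5; free energy (harmonic, 1 atm) 61.3; free energy (low modes after Grimme, 1 M) 60.8. From 1 atm to 1 M neither free-energy barrier moves: in each reaction one species becomes one saddle point. The low modes' treatment after Grimme moves the first reaction's barrier by -1.5 and the second's by -0.5 kcal/mol in the last step, apart from the standard state.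

The second reaction's barrier is the higher in both: by 4.4 kcal/mol in electronic energy and by 5.9 kcal/mol in free energy (low modes after Grimme, 1 M), a gap wider by 1.5 kcal/mol. Zero-point energy changes the first reaction's barrier less the second's by -1.3, the step to enthalpy by +0.9, the step to free energy by -0.1 and the last step by -1.0 kcal/mol; a plus raises the first reaction's barrier against the second's. The largest of the four parts is that of zero-point energy; that step leads in 74 of every 100 pairs of this kind (a hydrogen at the changing bonds in one reaction alone; both from one molecule to one) chosen as this one is, computed alike, in which one step leads at all; the parts of zero-point energy and of the step to enthalpy have opposite signs. Adding zero-point energy moves the first reaction's barrier by -2.3 and the second reaction's by -1.0 kcal/mol: the first reaction's step is the lower.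

C8-H8, the bond that breaks in the second reaction, sits on the methyl carbon at the end of the chain, next to the carbonyl carbon C9. The drawings show five bonds to hydrogen at the start of the first reaction and four at the start of the second. The first reaction has five modes above 2,500 cm-1 in the reactant and five at the saddle point; the second has four and three; in both the first count equals the number of bonds to hydrogen atoms; C8-H8, the one bond to hydrogen that breaks in the second reaction, stands beside one such mode that is missing at its saddle point; the first reaction has no bond to hydrogen that breaks and keeps every such mode. The first reaction's zero-point step has -0.2 from the modes above 2,500 cm-1 and -2.1 kcal/mol from all other modes together, the second's -3.9 and +2.9 kcal/mol: the part of the modes above 2,500 cm-1 is the lower in the second reaction. In the first reaction no mode above 2,500 cm-1 is missing, and all other modes together take 2.1 kcal/mol. In 79 of 100 pairs of this kind the zero-point step is the lower where a hydrogen is among the atoms whose bonds form or break; in this pair it is the other way round; here every pair of the kind is counted, whichever step leads, and only the two zero-point steps are compared.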